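The starting structure is `O=[C:9]1[CH2:5][C@@H:7](C2CC2)[O:2]1`. The molecule holds a four-membered ring. Going round it from the ring oxygen one meets O2, C9, C5 and C7, and C7 closes back on O2. C9 is a carbonyl carbon: it carries a doubly bonded oxygen outside the ring and is tied to O2, so the ring holds an ester group. C5, next to it, is a plain methylene. C7 stands opposite C9, bears one hydrogen and a cyclopropyl group, and is a stereocentre. The cyclopropyl ring hangs on C7 alone, and none of its bonds breaks on either path.

Which bonds can go? A four-membered ring can fall into two fragments by losing two opposite ring bonds, and this ring has two such pairs. Each pair gives one path.

The first path is `O=[C:9]1[CH2:5][C@@H:7](C2CC2)[O:2]1>>O=[C:9]=[CH2:5].C1CC1[CH:7]=[O:2]`. Here C5-C7 breaks and O2-C9 breaks. C5 and C9 leave as ketene, `C=C=O`, and C7 and O2 remain as the aldehyde `[O:2]=[CH:7]C1CC1`, with the cyclopropyl group still on C7.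

The second path is `O=[C:9]1[CH2:5][C@@H:7](C2CC2)[O:2]1>>O=[C:9]=[O:2].C1CC1[CH:7]=[CH2:5]`. Here C5-C9 breaks and C7-O2 breaks. C9 and O2 leave as carbon dioxide, `O=C=O`, and C5 and C7 remain as the alkene `[CH2:5]=[CH:7]C1CC1`, again with the cyclopropyl group on C7. Each bond that breaks on one path is a bond that rises to a double bond on the other.

What might be foreseen from the drawings? The forecaster reasoned that carbon dioxide would be far more stable than ketene. It thought that the alkene beside the cyclopropyl ring would be a comfortable product. The forecaster assumed that these fragmentations would have product-like transition states, so the exothermic path should have the lower barrier. It reasoned that the cyclopropyl group on C7 would help the carbon dioxide path further by giving electron density to positive charge developing on C7. It expected less of this aid on the ketene path, and it expected the cleavage of O2-C9 to be costly. The forecaster expected that the loss of carbon dioxide would have the lower barrier, and it guessed a figure for the gap between the two.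

Energies are given in electronic energy at ωB97M-V/def2-TZVP//B3LYP-D3(BJ)/def2-SVP in the gas phase, unless something else is named, and a barrier is counted from the reactant at its lowest located minimum. The ordering of the two barriers: the blind forecast that the loss of carbon dioxide path would have the lower barrier holds: the barrier in electronic energy above the reactant at its lowest located minimum at ωB97M-V/def2-TZVP//B3LYP-D3(BJ)/def2-SVP in the gas phase on the loss of a ketene path, 57.0 kcal/mol, is higher than that on the loss of carbon dioxide path, 37.9 kcal/mol. The blind forecast of 15.0 kcal/mol for the gap by which the loss of carbon dioxide path would lie below the other, both barriers taken in electronic energy above the reactant at its lowest located minimum at ωB97M-V/def2-TZVP//B3LYP-D3(BJ)/def2-SVP in the gas phase, came out 4.1 kcal/mol too small.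

How far have the ring bonds moved at each saddle point? The charges are IAO charges and the bond orders are of Wiberg's kind, in the IAO basis, at B3LYP-D3(BJ)/def2-SVP. The ketene fragmentation comes up first. C5-C7 stands at 66% of its change in bond order at the transition state of the loss of a ketene path, and O2-C9 stands at 53% of its change in bond order. The other fragmentation is next. C5-C9 stands at 34% of its change in bond order at the transition state of the loss of carbon dioxide path, and C7-O2 stands at 80% of its change in bond order. At the transition state of the loss of carbon dioxide path, C5-C9 is less advanced than C7-O2. Where do the two saddle points stand between reactant and products? The transition state is central in both paths.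

What do the two barriers come to when they are set side by side? The barrier in electronic energy above the reactant at its lowest located minimum at ωB97M-V/def2-TZVP//B3LYP-D3(BJ)/def2-SVP in the gas phase of the loss of carbon dioxide path lies 19.1 kcal/mol below that of the loss of a ketene path. The loss of carbon dioxide path is favoured over the loss of a ketene path, of the paths computed. For comparison, the barrier in electronic energy above the reactant at its lowest located minimum at B3LYP-D3(BJ)/def2-SVP in the gas phase on the loss of carbon dioxide path, 33.3 kcal/mol, is lower than that on the loss of a ketene path, 53.0 kcal/mol. The two sides of each reaction can be set beside each other as well: the reaction energy in electronic energy between the separate, relaxed molecules of the two sides at ωB97M-V/def2-TZVP//B3LYP-D3(BJ)/def2-SVP in the gas phase on the loss of a ketene path, 29.0 kcal/mol, is higher than that on the loss of carbon dioxide path, -7.4 kcal/mol.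

What differs in the charges at the two saddle points? Going round the ring atoms gives four contrasts. The oxygen of the ring comes up first, with its neighbour in the ester group beside it. The charge on O2 at the transition state of the loss of a ketene path, -0.40 e, is more positive than that at the transition state of the loss of carbon dioxide path, -0.54 e, and the charge on C9 at the transition state of the loss of carbon dioxide path, 0.57 e, is more positive than that at the transition state of the loss of a ketene path, 0.46 e. The carbon that carries the cyclopropyl group is next. The charge on C7 at the transition state of the loss of carbon dioxide path, 0.11 e, is more negative than that at the transition state of the loss of a ketene path, 0.24 e. That leaves the methylene carbon. The charge on C5 at the transition state of the loss of a ketene path, -0.47 e, is more negative than that at the transition state of the loss of carbon dioxide path, -0.37 e.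

Does the charge on C5 at the transition state go along with the barrier?

In this pair the lower barrier in electronic energy above the reactant at its lowest located minimum at ωB97M-V/def2-TZVP//B3LYP-D3(BJ)/def2-SVP in the gas phase goes with the less negative charge on C5 at the transition state.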